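`C[c:6]1[n:8][n:1](-c2ccncc2)[c:2](=O)[o:3]1>>C[C:6]#[N+:8][N-:1]c1ccncc1.O=[C:2]=[O:3]`

`C[c:6]1[n:8][n:1](-c2ccc(Cl)cc2)[c:2](=O)[o:3]1>>C[C:6]#[N+:8][N-:1]c1ccc(Cl)cc1.O=[C:2]=[O:3]`

One class holds both reactions shown: taken from left to right as drawn, either one is a loss of carbon dioxide from a 1,3,4-oxadiazol-2(3H)-one to a nitrile imine.

The single change between the two structures is the group on N1: a 4-pyridyl group in the 4-pyridyl member, a 4-chlorophenyl group in the 4-chlorophenyl member. On the left-hand side each reaction has one molecule, a five-membered ring of N1, C2, O3, C6 and N8, with a carbonyl oxygen on C2 and a methyl group on C6. On the right-hand side stand two molecules. One is carbon dioxide, made up of C2, O3 and the carbonyl oxygen of the ring. The other is an open chain in which the methyl group sits on C6, C6 is joined to N8 and N8 to N1, with a formal positive charge on N8 and a formal negative charge on N1. In both reactions C6-O3 and N1-C2 are gone, and no two atoms are bonded on the right that were unbonded on the left. C6-N8, a double bond in the ring, is a triple bond in the chain; C2-O3, a single bond in the ring, is a double bond in carbon dioxide. The changed group is bonded to N1 on both sides: it stands directly on an atom whose bond breaks. The ring nitrogen of the 4-pyridyl group and the chlorine-bearing carbon of the 4-chlorophenyl group lie further off, each opposite the ring carbon bonded to N1.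

For both members the reaction energy is taken between the separate, relaxed molecules of the two sides, right-hand side less left-hand side; reaction energies are ranked with their signs, the more negative being the lower, and not ranked at 1.0 kcal/mol or less apart; reactants and products keep the structures optimised at B3LYP-D3(BJ)/def2-SVP, where their harmonic frequencies are computed as well; what is compared throughout is the reaction energy at B3LYP-D3(BJ)/def2-SVP in the gas phase; each free energy is that of ideal gases at 1 atm and 298.15 K; one molecule ends as two in both reactions: translation and rotation are gained at the cost of vibration, a gain of entropy that the free energy counts and the electronic energy does not. Taken in electronic energy, the reaction energy is 43.5 kcal/mol in the 4-pyridyl member's case and 44.4 kcal/mol in the 4-chlorophenyl member's; the two differ by 0.9 kcal/mol: too close to call. The 4-pyridyl member's reaction energy in free energy amounts to 26.9 kcal/mol, the 4-chlorophenyl member's to 28.0 kcal/mol; the two differ by 1.1 kcal/mol, with the 4-pyridyl member the lower. On paper, the 4-chlorophenyl member's reaction forwards and the 4-pyridyl member's backwards add up to an exchange, whose energy is the 4-chlorophenyl member's reaction energy less the 4-pyridyl member's. From electronic energy to free energy, -16.6 kcal/mol is the shift of the 4-pyridyl member's reaction energy and -16.4 kcal/mol that of the 4-chlorophenyl member's; the difference reads +0.9 kcal/mol in electronic energy and +1.1 kcal/mol in free energy and so changes by 0.2 kcal/mol. For this class the count runs over 86 pairs, which draw on 41 reactions: signs aside, the median is 16.4 kcal/mol for a reaction energy's shift and 0.3 kcal/mol for a difference's change, and 0.7 kcal/mol bounds the change in eight pairs out of ten; 49 pairs can be ranked in electronic energy, and in free energy the ranking is unchanged in 44, reversed in none and lost, as too close, in 5; this pair is one of the pairs counted for the class. For one more pair from the class, the difference in electronic energy serves as the estimate in free energy, to within 0.7 kcal/mol eight times out of ten; in 44 of the 49 ranked pairs the lower member stays the same; one reaction energy alone shifts by 16.4 kcal/mol in the median, at least double the 0.3 kcal/mol of a difference; whether the harmonic treatment is right in itself, these counts do not say. For this pair the rule is off by 0.2 kcal/mol, a miss within the 0.7 kcal/mol that covers eight pairs in ten; the call is too close in electronic energy; in free energy the lower reaction energy belongs to the 4-pyridyl member.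

How often such an estimate holds was counted on some computed cases of the class; for further cases it may hold less often.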